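Which bonds have to change in `C[C@H:3]1[CH2:6][C:5](Oc2ccccc2)=[N:7]1>>C/[CH:3]=[N:7]/[C:5](Oc1ccccc1)=[CH2:6]`? C6-C3 breaks. That opens the four-membered ring of C3, C6, C5 and N7. C6-C5 rises to a double bond, N7-C3 rises to a double bond, and C5-N7 drops to a single bond. The phenoxy group stands on C5 and the methyl group on C3.

The step drawn here, read from left to right, is a four-electron ring opening of a 1-azetine.

What has to be known about this step? How high does the saddle point between these two structures lie? Does that figure depend on the level of theory, and by how much? And what is the reaction energy at each level?

A sceptic also asks where the structures come from. The saddle point and the minima on both sides were optimised at B3LYP-D3(BJ)/def2-SVP in the gas phase, and that is the geometry's own level. Every other level named below is a single point on those optimised structures, with no new search for a saddle point.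

Energies are given in electronic energy at B3LYP-D3(BJ)/def2-SVP in the gas phase, unless something else is named, and a barrier is counted from the reactant at its lowest located minimum. How high, then, is the saddle point? The calculation gives a barrier in electronic energy above the reactant at its lowest located minimum at B3LYP-D3(BJ)/def2-SVP in the gas phase that comes to 33.8 kcal/mol. Between the two ends of the step stands a -2.0 kcal/mol reaction energy in electronic energy between the separate, relaxed molecules of the two sides at B3LYP-D3(BJ)/def2-SVP in the gas phase.

Now the level itself has to be tested. Take B3LYP/def2-SVP, on the same basis set. There the step carries a barrier in electronic energy above the reactant at its lowest located minimum at B3LYP/def2-SVP//B3LYP-D3(BJ)/def2-SVP in the gas phase that comes to 34.2 kcal/mol. The same single point yields a -1.5 kcal/mol reaction energy in electronic energy between the separate, relaxed molecules of the two sides at B3LYP/def2-SVP//B3LYP-D3(BJ)/def2-SVP in the gas phase. What is the shift against the geometry's own level? In electronic energy in the gas phase, the change from B3LYP-D3(BJ)/def2-SVP to B3LYP/def2-SVP//B3LYP-D3(BJ)/def2-SVP moves the barrier, counted from the reactant at its lowest located minimum, by 0.3 kcal/mol, which counts as about the same.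

Another functional comes next, again on the same basis set. This single point returns a barrier in electronic energy above the reactant at its lowest located minimum at PBE0-D3(BJ)/def2-SVP//B3LYP-D3(BJ)/def2-SVP in the gas phase that comes to 37.4 kcal/mol. For the two ends of the step it returns a 3.6 kcal/mol reaction energy in electronic energy between the separate, relaxed molecules of the two sides at PBE0-D3(BJ)/def2-SVP//B3LYP-D3(BJ)/def2-SVP in the gas phase. And the shift in this case? In electronic energy in the gas phase, the change from B3LYP-D3(BJ)/def2-SVP to PBE0-D3(BJ)/def2-SVP//B3LYP-D3(BJ)/def2-SVP raises the barrier, counted from the reactant at its lowest located minimum, by 3.5 kcal/mol.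

One question remains, and it concerns the basis set. The last single point differs from the geometry's own level in the basis set alone. Here the calculation finds a barrier in electronic energy above the reactant at its lowest located minimum at B3LYP-D3(BJ)/def2-TZVP//B3LYP-D3(BJ)/def2-SVP in the gas phase that comes to 32.3 kcal/mol. Beside it stands a -4.0 kcal/mol reaction energy in electronic energy between the separate, relaxed molecules of the two sides at B3LYP-D3(BJ)/def2-TZVP//B3LYP-D3(BJ)/def2-SVP in the gas phase. What does the shift come to here? In electronic energy in the gas phase, the change from B3LYP-D3(BJ)/def2-SVP to B3LYP-D3(BJ)/def2-TZVP//B3LYP-D3(BJ)/def2-SVP lowers the barrier, counted from the reactant at its lowest located minimum, by 1.6 kcal/mol.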